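Let us start with what the drawing of `C[C:5]1=[C:4](O)[C:3](=[O:9])[O:6]C1` tells us. We have a five-membered lactone. C3 is the carbonyl carbon, carrying O9 and the ring oxygen O6. Next to it sits C4, which bears a hydroxyl group and is double-bonded to C5. C5 carries a methyl group and is joined to the ring methylene, and that methylene is the other neighbour of O6.

Now the product, `C[C:5]1([C:4](O)=[C:3]=[O:9])C[O:6]1`. O6 has left C3 and is attached to C5, while it keeps its methylene. So C3-O6 breaks and C5-O6 forms, and a three-membered ring of C5, the methylene carbon and O6 appears in the drawing. C4-C5 drops to a single bond, and C3-C4 rises to a double bond. What hangs off C5 is then a hydroxyl-bearing ketene unit running through C4, C3 and O9.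

At the saddle point the reacting atoms C3, C4, C5 and O6 form a ring of four atoms. O6 travels across from one end of the three-carbon chain to the other.

We write down the convention before any energy goes on the board: what follows is electronic energy at B3LYP-D3(BJ)/def2-SVP in the gas phase wherever nothing else is named, with each barrier counted from the minimum at the reactant end of the path.

The geometry of the saddle point and of its two neighbouring minima comes from B3LYP-D3(BJ)/def2-SVP. What do we want to know? How high is the climb at the level of the geometry itself? What do the other levels make of it as single points? And how does the number move when the level changes?

For the climb, the calculation finds that on the geometries optimised at B3LYP-D3(BJ)/def2-SVP, the saddle point's and those of the minima on both sides, the barrier in electronic energy above the minimum at the reactant end of the path in the gas phase comes to 86.2 kcal/mol at B3LYP-D3(BJ)/def2-SVP, 86.2 kcal/mol at B3LYP/def2-SVP and 91.5 kcal/mol at M06-2X/def2-TZVP.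

The reaction energies get their own line. At the geometry's own level we have a reaction energy in electronic energy between the minima at the two ends of the path at B3LYP-D3(BJ)/def2-SVP in the gas phase that comes to 63.9 kcal/mol. Leaving the dispersion term off, we get a reaction energy in electronic energy between the minima at the two ends of the path at B3LYP/def2-SVP//B3LYP-D3(BJ)/def2-SVP in the gas phase that comes to 63.5 kcal/mol. The third level returns a reaction energy in electronic energy between the minima at the two ends of the path at M06-2X/def2-TZVP//B3LYP-D3(BJ)/def2-SVP in the gas phase that comes to 59.9 kcal/mol.

Now the shifts of the barrier, in the same order of levels. On the dispersion term, at B3LYP-D3(BJ)/def2-SVP, in electronic energy, the D3(BJ) dispersion term moves the barrier, counted from the minimum at the reactant end of the path, by 0.0 kcal/mol, which counts as about the same. For the remaining level, going from B3LYP-D3(BJ)/def2-SVP to M06-2X/def2-TZVP//B3LYP-D3(BJ)/def2-SVP, in electronic energy in the gas phase, raises the barrier, counted from the minimum at the reactant end of the path, by 5.4 kcal/mol.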